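Which bonds have to be made and broken, and between which labelled atoms, in `[H]/N=[C:3](/N)[CH2:1]/[N:5]=[N:7]/C>>[H]/N=[C:3](/N)[N:7](C)[N:5]=[CH2:1]`? The bonds that change in this step: a carbon-nitrogen bond forms, a carbon-carbon bond breaks, a carbon-nitrogen single bond becomes a double bond and a nitrogen-nitrogen double bond becomes a single bond; the members of its class, steps that start from one molecule, drawn from a public data set and recomputed here, share this pattern. Membership goes by the changing bonds and by which of them share an atom, not by what else the molecule bears; the largest member has 10 non-hydrogen atoms.

What is the reactant? It is a single open-chain molecule. C3 is an amidine carbon: it bears a doubly bonded nitrogen with one hydrogen, an amino group, and C1 as its third neighbour. C1 is a methylene carbon whose other heavy neighbour is N5. N5 and N7 make up an azo group, and N7 carries a methyl group.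

Between which atoms do the changes fall? C3-N7 forms, joining the amidine carbon to the azo nitrogen that bears the methyl group. C1-C3 breaks, which parts the methylene carbon from the amidine carbon. C1-N5 rises to a double bond, and N5-N7 drops to a single bond. At the transition state the four reacting atoms form a ring of four atoms, running C1, C3, N7, N5.

What is new in the product? C3 now bears three nitrogens. N7 is bonded to three neighbours: C3, N5 and its methyl group. The new double bond joins N5 to C1, a methylene end that carries two hydrogens.

B3LYP-D3(BJ)/def2-SVP for energies, geometries and harmonic frequencies alike, an ideal gas at 298.15 K and 1 atm; in this class one molecule passes through the saddle point, and barriers count from the minimum at the reactant end of the path. Zero-point energy, thermal enthalpy and entropy all change on the way up; the first two changes, and minus the temperature times the third, make the electronic barrier a free energy of activation. -3.7 kcal/mol: that is the correction of this step, whose barrier is 68.7 kcal/mol in electronic energy and 65.0 kcal/mol in free energy. By itself the entropy term is -0.5 kcal/mol: on one molecule's way to the saddle point, translation and nearly all rotation stay as they were. Over 31 counted steps of the class: a median correction of -1.6 kcal/mol, -2.7 kcal/mol to -0.6 kcal/mol for four in five; this step's correction lies under that range. With only the electronic barrier of a further step in hand: take off 1.6 kcal/mol, keep 1.1 kcal/mol as margin; at least four of five counted steps lay inside. On this step the rule predicts 67.1 kcal/mol, the calculation finds 65.0 kcal/mol, 2.1 kcal/mol away, outside the margin. This step's electronic barrier is better taken from ωB97M-V/def2-TZVP, which on the same geometries gives 76.6 kcal/mol.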